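What the forecaster could see: the structures, the bonds that change, the level, the medium and what was asked. What it could not see: any number of the calculation. The drawing comes first.

The reaction as drawn: `C[C:9]1(C)[CH:5]=[CH:1][C:7](c2cccc([N+](=O)[O-])c2)=[CH:3][S:6]1>>C[C:9](C)=[CH:5]/[CH:1]=[C:7](/c1cccc([N+](=O)[O-])c1)[CH:3]=[S:6]`. As drawn, from left to right, this step is a six-electron ring opening of a 2H-thiopyran, in which the bond from sulfur to the saturated ring carbon breaks, to an open-chain thiocarbonyl compound with a cis middle double bond.

Reading the drawing: the ring has six atoms, S6, C9, C5, C1, C7 and C3. C9 is saturated and carries two methyl groups; it is bonded to S6 and C5. C7 carries the nitrophenyl group and is bonded to C1 and C3. In the open chain, C9 is a terminal alkene carbon with its two methyl groups, and S6 is the thiocarbonyl sulfur on C3. S6-C9 breaks. C5-C1 drops to a single bond, and C7-C3 drops to a single bond. C9-C5 rises to a double bond, C1-C7 rises to a double bond, and S6-C3 rises to a double bond.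

From these structures the forecaster reasoned that the two methyl groups on C9 would help the opening. C9 should take on alkene character as S6-C9 stretched, and the methyl groups should support that developing alkene. The nitrophenyl group should stay in conjugation with the diene on both sides and should have a minor effect on the barrier. Against this, the forecaster argued that the new carbon-sulfur double bond would be weak next to a carbon-carbon double bond lost from the ring, but this tally is mistaken: no carbon-carbon double bond is lost overall, and the net trade is the S6-C9 σ bond for the S6-C3 π bond. On the forecaster's tally, the opening should then be uphill in energy. The transition state should resemble the product more than the reactant, with S6-C9 well stretched. The forecaster concluded with three commitments: a figure for the barrier, a figure for S6-C9 at the transition state, and a late transition state.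

Now the calculation, geometry first. How far does the breaking bond stretch? The optimised structures have S6-C9 measuring 1.86 Å at the reactant end of the path and S6-C9 measuring 2.69 Å at the transition state. The forecast of 2.40 Å for S6-C9 is 0.29 Å shorter than the calculated value.

A note on terms before going on: bond orders are Wiberg bond orders in the IAO basis and charges are IAO charges, at B3LYP-D3(BJ)/def2-SVP. Now the two atoms of the breaking bond. S6 carries 0.18 e on S6 at the reactant end of the path and -0.06 e on S6 at the transition state. C9 carries -0.01 e on C9 at the reactant end of the path and 0.14 e on C9 at the transition state.

How far have the bonds come? The breaking bond stands as S6-C9 with a bond order of 0.24, and S6-C9 has made 78% of its change in bond order. Around the rest of the ring the saddle point shows S6-C3 with a bond order of 1.59, C9-C5 with a bond order of 1.47 and C1-C7 with a bond order of 1.39. Alongside these stand C5-C1 with a bond order of 1.37 and C7-C3 with a bond order of 1.31. The blind forecast that the transition state would be late holds: the transition state is late.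

Then the shape of the whole path: the path has a single stage. Energies come next, and the convention needs fixing once: barriers are counted from the minimum at the reactant end of the path; unless something else is named they are given in electronic energy, in the gas phase, at M06-2X/def2-TZVP//B3LYP-D3(BJ)/def2-SVP. What does the whole step cost? The two ends of the path lie apart by a reaction energy of 24.5 kcal/mol in electronic energy between the minima at the two ends of the path at M06-2X/def2-TZVP//B3LYP-D3(BJ)/def2-SVP in the gas phase.

And how high is the climb? The calculation gives a barrier of 30.7 kcal/mol in electronic energy above the minimum at the reactant end of the path at M06-2X/def2-TZVP//B3LYP-D3(BJ)/def2-SVP in the gas phase. The blind forecast of 28.0 kcal/mol for the barrier in electronic energy above the minimum at the reactant end of the path at M06-2X/def2-TZVP//B3LYP-D3(BJ)/def2-SVP in the gas phase lies 2.7 kcal/mol under the calculated value.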